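Notes to self on this sulfine step, for later. As drawn: `CCC(=O)/[CH:4]=[S+:9]/[O-:1].FC(F)(F)[C:8]#[CH:6]>>CCC(=O)[C@H:4]1[S:9][O:1][C:8](C(F)(F)F)=[CH:6]1`.

Two bonds have to be made: C4-C6 and O1-C8. C4-S9 drops to a single bond, and C6-C8 drops to a double bond. Nothing comes apart in the drawing: S9 stays attached to both C4 and O1, and the formal charges on S9 and O1 are gone in the product. C4, S9, O1, C8 and C6 make up a ring of five atoms in the product, with the carbonyl group on C4 and the trifluoromethyl group on C8.

As drawn, from left to right, this step is a 1,3-dipolar cycloaddition of a sulfine (a thiocarbonyl oxide) to an alkyne. This sulfine has two forms, and this step starts from the one with the larger group on carbon across from the oxygen; its barrier and reaction energy count from that form alone.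

At the saddle point the reacting atoms form a ring of five atoms. The shape is s-trans: the non-reacting carbonyl group on C4 has its oxygen on the side of its bond to C4 away from the double bond C4-S9. The saddle point and the minima on both sides were optimised at B3LYP-D3(BJ)/def2-SVP, and every other level here is a single point on those geometries.

How high is the barrier at that level, and what reaction energy goes with it? And how far do those numbers differ at the other two levels?

Unless something else is named, barriers are counted from the separated molecules and given in electronic energy, in the gas phase, at B3LYP-D3(BJ)/def2-SVP. At the geometry's own level, the calculation gives a barrier of 11.5 kcal/mol at B3LYP-D3(BJ)/def2-SVP in the gas phase, in electronic energy, above the separated molecules. The step ends with a -67.0 kcal/mol reaction energy at B3LYP-D3(BJ)/def2-SVP in the gas phase, in electronic energy, between the separate, relaxed molecules of the two sides.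

Now the level that swaps the basis set and keeps everything else. Here the step has a barrier of 11.2 kcal/mol at B3LYP-D3(BJ)/6-31G(d)//B3LYP-D3(BJ)/def2-SVP in the gas phase, in electronic energy, above the separated molecules. Its end point comes with a -64.8 kcal/mol reaction energy at B3LYP-D3(BJ)/6-31G(d)//B3LYP-D3(BJ)/def2-SVP in the gas phase, in electronic energy, between the separate, relaxed molecules of the two sides. With B3LYP-D3(BJ)/def2-SVP as the reference, B3LYP-D3(BJ)/6-31G(d)//B3LYP-D3(BJ)/def2-SVP moves the barrier, counted from the separated molecules, by no more than 0.3 kcal/mol, in electronic energy in the gas phase: the two values count as about the same.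

Then the level with a different functional and a different basis set. This one assigns the step a barrier of 20.6 kcal/mol at ωB97M-V/def2-TZVP//B3LYP-D3(BJ)/def2-SVP in the gas phase, in electronic energy, above the separated molecules. The ring closure comes with a -56.3 kcal/mol reaction energy at ωB97M-V/def2-TZVP//B3LYP-D3(BJ)/def2-SVP in the gas phase, in electronic energy, between the separate, relaxed molecules of the two sides. With B3LYP-D3(BJ)/def2-SVP as the reference, ωB97M-V/def2-TZVP//B3LYP-D3(BJ)/def2-SVP gives a barrier, counted from the separated molecules, that is 9.1 kcal/mol higher, in electronic energy in the gas phase.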